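The first thing the forecaster thought on seeing `C[N:4](C)C.CCC[C@H:5](C)[Cl:8]>>CCC[C@@H:5](C)[N+:4](C)(C)C.[Cl-:8]` was that the amine nitrogen would attack C5 from the side opposite the chlorine. The step drawn here, read from left to right, is a Menshutkin reaction (an amine with an alkyl halide). Partner A is `C[N:4](C)C`, which bears N4, and partner B is `CCC[C@H:5](C)[Cl:8]`, which bears C5 and Cl8. N4-C5 forms and C5-Cl8 breaks. Both partners are drawn neutral, and the products are drawn as a cation and a chloride anion. C5 bears a hydrogen, a methyl group and a propyl chain, and N4 bears three methyl groups.

The forecaster reasoned that charge would be created along the path. It reasoned that the transition state would carry only partial charge and would be served less well by the medium than the final ions. It inferred that the climb from the complex of the partners would have to pay for that. It argued that a nitrogen with three methyl groups would have trouble reaching a secondary carbon from behind. The forecaster concluded that this should lift the barrier above that of a primary chloride with a small amine.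

For the geometry, the forecaster reasoned that N4-C5 would have to be fairly well developed before the growing charge could make up for the loss of C5-Cl8. The forecaster thought that the methyl groups would also keep the nitrogen somewhat distant. It expected C5-Cl8 to be strongly stretched and N4-C5 to stay clearly beyond its final length. The forecaster concluded that the transition state would be late.

Now to the calculation. The path runs in one stage. Begin with the carbon-chlorine bond. The optimised structures give a C5-Cl8 distance of 1.87 Å at the reactant end of the path and a C5-Cl8 distance of 2.49 Å at the transition state. The forecast of 2.42 Å for C5-Cl8 is 0.07 Å shorter than the calculated value and counts as a hit. Then the carbon-nitrogen bond. Here the structures give an N4-C5 distance of 1.55 Å at the product end of the path and an N4-C5 distance of 2.48 Å at the transition state. The forecast of 2.10 Å for N4-C5 is 0.38 Å shorter than the calculated value.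

Next come the electrons. Charges are IAO charges and bond orders are Wiberg bond orders in the IAO basis, at B3LYP-D3(BJ)/ma-def2-SVP (with p functions on hydrogen). At the chlorine the calculation shows Cl8 with a charge of -0.23 e at the reactant end of the path and Cl8 with a charge of -0.71 e at the transition state. The carbon between the two groups shows C5 with a charge of -0.02 e at the reactant end of the path and C5 with a charge of 0.13 e at the transition state. The amine nitrogen shows N4 with a charge of -0.24 e at the reactant end of the path and N4 with a charge of -0.18 e at the transition state.

What is left of the two bonds at the top of the path? The computed structure has N4-C5 with a bond order of 0.22 and C5-Cl8 with a bond order of 0.36. How far has each bond come? N4-C5 has made 25% of its change in bond order, and C5-Cl8 has made 60% of its change in bond order. The two forming and breaking bonds have made 42% of their change in bond order on average. C5-Cl8 is further along than N4-C5 at the transition state. Along the path C5-Cl8 changes before N4-C5. The blind forecast that the transition state would be late does not hold: this is a central transition state.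

That leaves the energies. The level is PBE0-D3(BJ)/def2-TZVP//B3LYP-D3(BJ)/ma-def2-SVP (with p functions on hydrogen) in a conductor-like polarizable continuum model of acetonitrile and the energies are given in enthalpy, unless something else is named; a barrier is counted from the complex of the two partners; the geometries were optimised in that medium too. A look at the orbitals of the separate partners comes next, and there the calculation places the HOMO of partner A at -6.0 eV at B3LYP-D3(BJ)/ma-def2-SVP (with p functions on hydrogen) and the LUMO of partner B at 0.1 eV at B3LYP-D3(BJ)/ma-def2-SVP (with p functions on hydrogen). The gap from the HOMO of partner A to the LUMO of partner B at B3LYP-D3(BJ)/ma-def2-SVP (with p functions on hydrogen), 6.1 eV, is smaller than the gap from the HOMO of partner B to the LUMO of partner A at B3LYP-D3(BJ)/ma-def2-SVP (with p functions on hydrogen), 8.5 eV.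

Now the price of bringing each partner into its shape at the top of the path. The electronic distortion energy of partner B at B3LYP-D3(BJ)/ma-def2-SVP (with p functions on hydrogen) in a conductor-like polarizable continuum model of acetonitrile, 19.5 kcal/mol, is larger than that of partner A, 0.2 kcal/mol.

Next, the medium. Going from the gas phase to a conductor-like polarizable continuum model of acetonitrile at B3LYP-D3(BJ)/ma-def2-SVP (with p functions on hydrogen), both on the geometries optimised in a conductor-like polarizable continuum model of acetonitrile, in electronic energy, lowers the barrier, counted from the separated molecules, by 10.6 kcal/mol.

Across the whole step, the calculation has a reaction energy of -14.7 kcal/mol in enthalpy between the minima at the two ends of the path at PBE0-D3(BJ)/def2-TZVP//B3LYP-D3(BJ)/ma-def2-SVP (with p functions on hydrogen) in a conductor-like polarizable continuum model of acetonitrile.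

The barrier itself comes at the end. Keeping the structures of the saddle point and of the minima on both sides as B3LYP-D3(BJ)/ma-def2-SVP (with p functions on hydrogen) gave them, the barrier in enthalpy above the complex of the two partners in a conductor-like polarizable continuum model of acetonitrile is 11.5 kcal/mol at B3LYP-D3(BJ)/ma-def2-SVP (with p functions on hydrogen), 19.9 kcal/mol at M06-2X/def2-TZVP, 19.6 kcal/mol at ωB97M-V/def2-TZVP, 19.3 kcal/mol at ωB97X-D/def2-TZVP and 18.7 kcal/mol at PBE0-D3(BJ)/def2-TZVP. The blind forecast of 26.0 kcal/mol for the barrier in enthalpy above the complex of the two partners at PBE0-D3(BJ)/def2-TZVP//B3LYP-D3(BJ)/ma-def2-SVP (with p functions on hydrogen) in a conductor-like polarizable continuum model of acetonitrile lies 7.3 kcal/mol over the calculated value.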